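Look at `C=C/[C:10](=[C:6](\N)[CH:8]=[O:3])[NH2:11]`, and right behind it at `C[C:7](O)([C-:4]=[NH2+:13])[CH2:2]C#N`: the starting structure of the first reaction and that of the second reaction. The two share no molecule, and each label belongs to its own reaction.

Take the first reaction's molecule. What does it bear? C10 carries a vinyl group and the amino nitrogen N11, and one of the hydrogens on N11 is H11. C10 is double-bonded to C6. C6 carries a second amino group, unlabelled, and the aldehyde carbon C8, which is double-bonded to O3. Count along the chain from H11: N11, C10, C6, C8, O3. Six atoms, and the two ends are a hydrogen and an oxygen.

The whole change is `C=C/[C:10](=[C:6](\N)[CH:8]=[O:3])[NH2:11]>>[H]/[N:11]=[C:10](C=C)\[C:6](N)=[CH:8]/[OH:3]`. Which bonds are made and unmade? N11-H11 breaks, and O3-H11 forms. The hydrogen leaves the nitrogen and arrives at the oxygen. The four bonds between them all switch in the drawing. C10-N11 rises to a double bond. C6-C10 drops to a single bond. C6-C8 rises to a double bond. C8-O3 drops to a single bond. At the transition state the reacting atoms form a ring of six atoms. What is there at the end that was absent at the start? A carbon-nitrogen double bond at C10, with one hydrogen left on N11, and a hydroxyl group on C8, which now is one end of a carbon-carbon double bond. The aldehyde is gone. The vinyl group and the amino group on C6 come through untouched.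

Now the second reaction, `C[C:7](O)([C-:4]=[NH2+:13])[CH2:2]C#N>>C/[C:7](O)=[C:4](\[NH2:13])[CH2:2]C#N`. C7 is a carbon with four different neighbours: a methyl group, a hydroxyl group, the methylene carbon C2 and the carbon C4. C2 carries a cyano group. C4 is drawn with a negative formal charge and has a double bond to N13, which holds two hydrogens and a positive formal charge. What moves here? The methylene carbon with its cyano group. C2-C7 breaks, and C2-C4 forms: the group shifts from one carbon to its neighbour. C7-C4 rises to a double bond. C4-N13 drops to a single bond. Three of the four named atoms, C2, C4 and C7, form a ring at the transition state, and N13 stands outside it. At the end, both formal charges are gone from the drawing, N13 is a plain amino group on C4, and C7 keeps its methyl and hydroxyl groups at one end of a new carbon-carbon double bond.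

Set the two side by side. Where are they alike? Each has one bond that forms and one that breaks. Each product has a hydroxyl group on one carbon of a carbon-carbon double bond and an amino group on the other carbon. Where are they unlike? The first reaction starts from a drawing free of formal charges, the second reaction from one with a plus and a minus. The first reaction has an aldehyde and a vinyl group, the second reaction a cyano group and a methyl group. In the first reaction the hydroxyl group is made along the way; in the second reaction it is there from the start. The rings at the two transition states differ in size, six atoms against three. And what is it that travels in each? Put in terms of the bonds, in the first reaction a hydrogen is among the atoms whose bonds form or break, in the second reaction none is; both start from one molecule and end as one.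

How high is each barrier? That takes a calculation, and the answer comes in five kinds of energy. The level is ωB97M-V/def2-TZVP on geometries from B3LYP-D3(BJ)/def2-SVP in the gas phase throughout; each barrier is counted from the minimum at the reactant end of the path. Temperature 298.15 K; zero-point and thermal terms from the frequencies at B3LYP-D3(BJ)/def2-SVP. For the first reaction, in kcal/mol: 36.0 in electronic energy, 33.3 with zero-point energy, 32.8 as an enthalpy, 33.7 as a free energy (harmonic, 1 atm), 33.6 as a free energy (low modes after Grimme, 1 M). For the second reaction, in kcal/mol: 37.0 in electronic energy, 35.0 with zero-point energy, 35.1 as an enthalpy, 34.7 as a free energy (harmonic, 1 atm), 34.9 as a free energy (low modes after Grimme, 1 M).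

Go through the five kinds in order. What does zero-point energy do? In the calculation, adding zero-point energy moves the first reaction's barrier by -2.7 kcal/mol and the second reaction's by -2.0 kcal/mol: the first reaction's step is the lower by 0.7 kcal/mol. Next comes the step from enthalpy to free energy. Here going from enthalpy to free energy (harmonic, 1 atm) moves the first reaction's barrier by +0.9 kcal/mol and the second reaction's by -0.4 kcal/mol: the first reaction's step is the higher by 1.3 kcal/mol. Where do the two zero-point steps stand among many other computed reactions? As computed, the first reaction's zero-point step, -2.7 kcal/mol, lies between the first and the last tenth of the 2,900 computed reactions from one molecule with a hydrogen among the atoms whose bonds form or break: median -3.7 kcal/mol, first and last tenth -5.5 kcal/mol and -2.6 kcal/mol. Likewise, the second reaction's zero-point step, -2.0 kcal/mol, lies between the first and the last tenth of the 4,051 computed reactions from one molecule with no hydrogen among the atoms whose bonds form or break: median -1.8 kcal/mol, first and last tenth -3.3 kcal/mol and -0.8 kcal/mol. What about the change of standard state in the fifth kind of energy? Moving the standard state from 1 atm to 1 M leaves both free-energy barriers as they are: in each reaction one species goes in and one saddle point comes out. And the gap between the two reactions, from one end of the list to the other? By the computed numbers, the first reaction's barrier less the second's is -1.0 kcal/mol in electronic energy and -1.3 kcal/mol in free energy (low modes after Grimme, 1 M): the gap moves by less than 1.0 kcal/mol. How common is this ordering of the zero-point steps among such pairs? As in 81 of 100 pairs of this kind, the reaction with a hydrogen among the atoms whose bonds form or break has the lower zero-point step.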